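How high is the barrier for this step, and how much does the number depend on the level of theory?

Let us begin with the drawing: `C[C:4]1=[CH:3][CH:7]=[C:10](c2c(F)c(F)c(F)c(F)c2F)[CH2:2][S:1](=O)(=O)[CH2:9]1>>C[C:4](/[CH:3]=[CH:7]\[C:10](c1c(F)c(F)c(F)c(F)c1F)=[CH2:2])=[CH2:9].O=[S:1]=O`. On the left stands a ring of seven atoms. S1 carries two oxygen atoms and sits between two methylene carbons, C2 and C9. Next to C2 stands C10, which bears a pentafluorophenyl ring. Next to C9 stands C4, which bears a methyl group. Between C10 and C4 the ring runs through C7 and C3, two carbons with one hydrogen each.

On the right, the sulfur stands apart with its two oxygen atoms, and the carbons form an open chain. Now read off what must change. Two bonds break: C2-S1 and C9-S1. C2-C10 rises to a double bond, C4-C9 rises to a double bond, and C7-C3 rises to a double bond. C10-C7 drops to a single bond, and C3-C4 drops to a single bond too.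

The step drawn here, read from left to right, is a cheletropic loss of sulfur dioxide from a 2,7-dihydrothiepine 1,1-dioxide to a hexa-1,3,5-triene whose middle double bond is cis along the chain.

The saddle point of this step and the minima on both sides were optimised at B3LYP-D3(BJ)/def2-SVP, and each other level here is a single point on those same structures. How high does the saddle point stand above the reactant at that level? What is the energy difference between the two sides? And what do the other levels give for those two quantities?

Energies are given in electronic energy at B3LYP-D3(BJ)/def2-SVP in the gas phase, unless something else is named, and a barrier is counted from the reactant at its lowest located minimum. For this step the calculation gives a barrier in electronic energy above the reactant at its lowest located minimum at B3LYP-D3(BJ)/def2-SVP in the gas phase that comes to 21.9 kcal/mol. The step as a whole carries a 21.5 kcal/mol reaction energy in electronic energy between the separate, relaxed molecules of the two sides at B3LYP-D3(BJ)/def2-SVP in the gas phase.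

Now keep those structures and turn to M06-2X/6-31G(d). Its single point yields a barrier in electronic energy above the reactant at its lowest located minimum at M06-2X/6-31G(d)//B3LYP-D3(BJ)/def2-SVP in the gas phase that comes to 33.1 kcal/mol. For the step as a whole it yields a 27.1 kcal/mol reaction energy in electronic energy between the separate, relaxed molecules of the two sides at M06-2X/6-31G(d)//B3LYP-D3(BJ)/def2-SVP in the gas phase. In electronic energy in the gas phase, the change from B3LYP-D3(BJ)/def2-SVP to M06-2X/6-31G(d)//B3LYP-D3(BJ)/def2-SVP raises the barrier, counted from the reactant at its lowest located minimum, by 11.2 kcal/mol.

One single point on the same structures remains to be asked about. It brings a barrier in electronic energy above the reactant at its lowest located minimum at ωB97X-D/def2-TZVP//B3LYP-D3(BJ)/def2-SVP in the gas phase that comes to 37.3 kcal/mol. For the step as a whole it brings a 26.7 kcal/mol reaction energy in electronic energy between the separate, relaxed molecules of the two sides at ωB97X-D/def2-TZVP//B3LYP-D3(BJ)/def2-SVP in the gas phase. In electronic energy in the gas phase, the change from B3LYP-D3(BJ)/def2-SVP to ωB97X-D/def2-TZVP//B3LYP-D3(BJ)/def2-SVP raises the barrier, counted from the reactant at its lowest located minimum, by 15.4 kcal/mol.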